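`C/[CH:4]=[CH:8]/[CH:5]=[CH2:3].Fc1cccc(C[CH:2]=[O:1])c1`

The ring in which the bonds change has six atoms: C4, C8, C5 and C3 from the diene `C/[CH:4]=[CH:8]/[CH:5]=[CH2:3]`, C2 and O1 from the aldehyde `Fc1cccc(C[CH:2]=[O:1])c1`. In the diene, C4 carries the methyl group and C3 is the methylene end. In the aldehyde, C2 carries the fluorinated benzyl group and is doubly bonded to O1.

One fork in the road is the orientation of the two molecules. On the ortho paths C4-C2 and C3-O1 form; on the meta paths C3-C2 and C4-O1 form. The reaction as drawn for the endo ortho path is `C/[CH:4]=[CH:8]/[CH:5]=[CH2:3].Fc1cccc(C[CH:2]=[O:1])c1>>C[C@@H:4]1[CH:8]=[CH:5][CH2:3][O:1][C@@H:2]1Cc1cccc(F)c1`, and the endo meta path ends in `C[C@@H:4]1[CH:8]=[CH:5][CH2:3][C@H:2](Cc2cccc(F)c2)[O:1]1`. Whichever orientation is taken, C8-C5 rises to a double bond, while C4-C8, C5-C3 and C2-O1 each drop to a single bond. The second fork lies in the name: each orientation comes as an endo path and as an exo path, which makes four paths from one pair of molecules. Three questions are open. How long are the new bonds at each saddle point? How far do the barriers depend on the orientation, and how far on the endo or exo name? And what goes along with the barrier across the four?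

For the transition states, the charges are IAO charges and the bond orders are of Wiberg's kind, in the IAO basis, at B3LYP-D3(BJ)/def2-SVP. The optimised structure of the endo ortho path has C4-C2 at 2.05 Å and C3-O1 at 2.01 Å at the transition state of the endo ortho path. The exo meta path comes to C3-C2 at 2.03 Å and C4-O1 at 2.08 Å at the transition state of the exo meta path. In the calculation the exo ortho path shows C4-C2 at 2.09 Å and C3-O1 at 1.99 Å at the transition state of the exo ortho path, and the endo meta path shows C3-C2 at 1.97 Å and C4-O1 at 2.14 Å at the transition state of the endo meta path. Which new bond has come further on that last path? At the transition state of the endo meta path, C3-C2 is further along than C4-O1. As for the position along the reaction coordinate, the transition state is central in all four paths.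

How high do these saddle points stand? For the energies, energies are given in electronic energy at ωB97M-V/def2-TZVP//B3LYP-D3(BJ)/def2-SVP in the gas phase and a barrier is counted from the separated molecules, unless something else is named. In the calculation each path has its barrier, in rising order of the barrier in electronic energy above the separated molecules at ωB97M-V/def2-TZVP//B3LYP-D3(BJ)/def2-SVP in the gas phase: the endo meta path, 20.4 kcal/mol, and the exo meta path, 21.2 kcal/mol, about the same; the endo ortho path, 24.4 kcal/mol; the exo ortho path, 26.2 kcal/mol. For the two meta paths, the barrier in electronic energy above the separated molecules at ωB97M-V/def2-TZVP//B3LYP-D3(BJ)/def2-SVP in the gas phase of the exo meta path and that of the endo meta path lie 0.8 kcal/mol apart, which counts as about the same. On that pair, the endo meta path and the exo meta path lie too close to name a winner. With the endo name held fixed and the orientation changed, the barrier in electronic energy above the separated molecules at ωB97M-V/def2-TZVP//B3LYP-D3(BJ)/def2-SVP in the gas phase of the endo meta path lies 4.0 kcal/mol below that of the endo ortho path. Setting the exo ortho path beside the endo meta path, the barrier in electronic energy above the separated molecules at ωB97M-V/def2-TZVP//B3LYP-D3(BJ)/def2-SVP in the gas phase of the exo ortho path lies 5.8 kcal/mol above that of the endo meta path.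

Two further quantities can now be set beside these barriers. The four products are distinct molecules, and each has its own reaction energy: in rising order of the reaction energy in electronic energy between the separate, relaxed molecules of the two sides at ωB97M-V/def2-TZVP//B3LYP-D3(BJ)/def2-SVP in the gas phase: the endo meta path, -30.0 kcal/mol, and the exo meta path, -29.1 kcal/mol, about the same; the exo ortho path, -26.9 kcal/mol, and the endo ortho path, -26.7 kcal/mol, about the same. Does the reaction energy go along with the barrier here?

Among the four paths, in every pair that differs in both, the lower barrier in electronic energy above the separated molecules at ωB97M-V/def2-TZVP//B3LYP-D3(BJ)/def2-SVP in the gas phase goes with the lower reaction energy between the separate, relaxed molecules of the two sides; in one further pair the barrier differs though the reaction energy does not.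

Now the charges at the four transition states. On the endo ortho path the two diene ends show a charge of -0.13 e on C4 at the transition state of the endo ortho path and a charge of -0.12 e on C3. On the endo meta path the same two atoms show a charge of 0.03 e on C4 at the transition state of the endo meta path and a charge of -0.29 e on C3. At the oxygen, the ortho paths show a charge of -0.45 e on O1 at the transition state of the endo ortho path and a charge of -0.44 e on O1 at the transition state of the exo ortho path. The meta paths show a charge of -0.49 e on O1 at the transition state of the endo meta path and a charge of -0.47 e on O1 at the transition state of the exo meta path. Does that charge go along with the barrier here?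

Among the four paths, in every pair that differs in both, the lower barrier in electronic energy above the separated molecules at ωB97M-V/def2-TZVP//B3LYP-D3(BJ)/def2-SVP in the gas phase goes with the more negative charge on O1 at the transition state; in two further pairs the barrier differs though that charge does not.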